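The groups on the reacting atoms can be read straight from the drawing of the reaction `CCO[C@:8]1(C)[CH:6]=[CH:4][O:3]1>>CCO/[C:8](C)=[CH:6]/[CH:4]=[O:3]`. C8 carries a methyl group and an ethoxy group, and its two further neighbours are O3 and C6. C6 and C4 each carry one hydrogen and no other substituent. O3 has its two ring bonds and nothing else.

The step drawn here, read from left to right, is a four-electron ring opening of a 2H-oxete.

The reactant is a ring of four atoms, O3, C4, C6 and C8. Inside this ring, C4 and C6 are joined by a double bond, and O3 is attached to the alkene carbon C4 on one side and to the saturated carbon C8 on the other. C8 thus holds two oxygen atoms, the ring oxygen O3 and the oxygen of the ethoxy group. With four different substituents, C8 is a stereocentre, and it is drawn with one defined configuration.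

The product is open-chain. The atoms of the ring now form a chain running O3, C4, C6, C8. O3 is the oxygen of an aldehyde group at C4, and C4 keeps its hydrogen. C6 keeps its hydrogen too, and C8 keeps both the methyl group and the ethoxy group, which now stand on a carbon of a double bond.

Setting the two drawings against each other gives the bookkeeping of the step. O3-C8 breaks. No bond forms between atoms that were apart in the reactant. O3-C4 rises to a double bond. C6-C8 rises to a double bond. C4-C6 drops to a single bond. In the product, C4-C6 is the single bond that links the aldehyde group to the alkene. The stereocentre at C8 is gone, and the drawing gives the double bond between C6 and C8 a defined geometry, with the ethoxy group and C4 on opposite sides. The bonds from C8 to the methyl group and to the ethoxy oxygen are drawn alike on both sides of the reaction.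

At B3LYP-D3(BJ)/def2-SVP in the gas phase: electronic energies, counted from the minimum at the reactant end of the path; a bond's progress is the share made of its change in Wiberg bond order between the path's two ends. The step has a barrier of 8.9 kcal/mol and a reaction energy of -30.5 kcal/mol. At the saddle point O3-C8 measures 2.11 Å (bond order 0.33).

The 209 steps of its class, computed alike, have a median of 48% for how far the breaking bond has come at the saddle point, and eight of ten lie between 45% and 57%; here it is 64%: this step lies over the upper end of that span. Up to a reaction energy of -27.6 kcal/mol, their median, these steps make up the more downhill half, with saddle points at a median of 48%; the other half at 50%: 2 points apart, the more downhill half the less far along, but step by step the tie is weak (a correlation of +0.23 between reaction energy and progress; under +0.50): in this class the two halves do not part clearly; this step is of the more downhill half. Beside two other classes computed alike, from the most downhill on, each with its median reaction energy and the median of how far the bonds have come at its saddle points: a 1,3-dipolar cycloaddition of an azomethine ylide to an alkene, 258 steps: -43.0 kcal/mol, 27%; this step's class, 209 steps: -27.6 kcal/mol, 48%; a loss of dihydrogen from a five-membered ring (a 1,4-elimination across the ring), 128 steps: +10.1 kcal/mol, 47%. Within 9 points of the median of this step's class: there lie eight of ten or more of its steps, and so much a next step of the class has to allow for.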